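I read the drawing first and nothing else. For the 3-fluorophenyl member it is `O=C1CC[N+:5](=[CH2:3])[N-:4]1.Fc1cccc([C:7]#[CH:8])c1>>O=C1CC[N:5]2[CH2:3][C:7](c3cccc(F)c3)=[CH:8][N:4]12`. In the ring of `O=C1CC[N+:5](=[CH2:3])[N-:4]1`, the carbonyl group stands next to N4, and N5 carries the methylene end C3. In `Fc1cccc([C:7]#[CH:8])c1`, C8 is the terminal carbon with its hydrogen, and C7 carries the aryl ring. Two bonds form: C3-C7 and N4-C8. A new ring closes, C3-N5 drops to a single bond, and C7-C8 goes from a triple to a double bond.

Now the one change. The other member uses `Fc1c(F)c(F)c([C:7]#[CH:8])c(F)c1F` as its alkyne. The ring on C7 is now the pentafluorophenyl group, with five fluorines in place of one. The group that varies sits directly on an atom that gains a bond.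

Before I look at any energy, I take up a blind forecast made from the structures. The forecaster reasoned that N4 would push onto C8. It reasoned that the aryl ring would take up the negative character developing at C7. The forecaster judged that the alkyne would be the electron-poor partner. One meta fluorine should pull only weakly. Five fluorines should withdraw strongly, and they should make the ring a good acceptor for that charge. The forecaster expected the pentafluorophenyl member to have the lower barrier. The forecaster guessed a size for the gap as well.

What follows is electronic energy at ωB97M-V/def2-TZVP on geometries from B3LYP-D3(BJ)/def2-SVP in the gas phase, with each barrier counted from the separated molecules, wherever nothing else is named. The blind forecast that the pentafluorophenyl member would have the lower barrier holds: the barrier in electronic energy above the separated molecules at ωB97M-V/def2-TZVP//B3LYP-D3(BJ)/def2-SVP in the gas phase for the 3-fluorophenyl member, 10.0 kcal/mol, is higher than that for the pentafluorophenyl member, 7.5 kcal/mol. On the size of the gap, the blind forecast of 2.0 kcal/mol for the gap by which the pentafluorophenyl member would lie below the other, both barriers taken in electronic energy above the separated molecules at ωB97M-V/def2-TZVP//B3LYP-D3(BJ)/def2-SVP in the gas phase, came out 0.5 kcal/mol too small, which counts as a hit. In the calculation, the barrier in electronic energy above the separated molecules at ωB97M-V/def2-TZVP//B3LYP-D3(BJ)/def2-SVP in the gas phase of the 3-fluorophenyl member lies 2.5 kcal/mol above that of the pentafluorophenyl member.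

I turn to the transition states. Bond orders are Wiberg bond orders in the IAO basis and charges are IAO charges, at B3LYP-D3(BJ)/def2-SVP. The aryl group stands on C7. The bond to ask about is C3-C7, then N4-C8. I begin with the member that has one fluorine. At the transition state of the 3-fluorophenyl member, N4-C8 and C3-C7 are about equally far along. Now I take the same two bonds with five fluorines. N4-C8 and C3-C7 are about equally far along at the transition state of the pentafluorophenyl member.

Where on the path does this point sit? The transition state is early in both members. Setting the two members side by side, the two members are about the same in the share of its change in bond order that C3-C7 has made, the share of its change in bond order that N4-C8 has made, the charge on C3, the charge on N4 and the charge on C7, all at the transition state.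

That leaves the terminal carbon to compare. The calculation has -0.15 e on C8 at the transition state of the 3-fluorophenyl member, and beside it -0.13 e on C8 at the transition state of the pentafluorophenyl member.

Where does the step end? I go to the product side. The reaction energy in electronic energy between the separate, relaxed molecules of the two sides at ωB97M-V/def2-TZVP//B3LYP-D3(BJ)/def2-SVP in the gas phase for the pentafluorophenyl member, -60.8 kcal/mol, is lower than that for the 3-fluorophenyl member, -59.7 kcal/mol.

One thing remains for me to check, the barriers at the level of the geometries. The barrier in electronic energy above the separated molecules at B3LYP-D3(BJ)/def2-SVP in the gas phase for the pentafluorophenyl member, 3.2 kcal/mol, is lower than that for the 3-fluorophenyl member, 6.3 kcal/mol.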